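The bonds to be made in `COC(=O)[C:2]#[N+:8][N-:5]C.CC[N:3]=[C:1]=[S:9]>>CC/[N:3]=[c:1]1/[n:5](C)[n:8][c:2](C(=O)OC)[s:9]1` are C2-S9 and N5-C1. No bond is drawn as breaking outright. S9-C1 drops to a single bond, and C2-N8, drawn as a triple bond on the left, ends as a bond of the new ring.

What do these changes build? S9, C1, N5, N8 and C2 make up a ring of five atoms in the product. The ester group stays on C2 and the methyl group stays on N5. The ethyl group stays on N3, which hangs on C1 outside the ring. The formal charges on N8 and N5 of the left-hand molecule are gone from the drawing of the product. As drawn, from left to right, this step is a 1,3-dipolar cycloaddition of a nitrile imine to an isothiocyanate.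

How high is the saddle point that lies between these two ends? And which number deserves the name of the barrier, when one saddle point can carry several? A convention has to come first: unless something else is named, barriers are counted from the separated molecules and given in electronic energy, in the gas phase, at ωB97M-V/def2-TZVP//B3LYP-D3(BJ)/def2-SVP. Under it, the climb to the saddle point comes out as a barrier of 12.6 kcal/mol in electronic energy above the separated molecules at ωB97M-V/def2-TZVP//B3LYP-D3(BJ)/def2-SVP in the gas phase.

What happens to that figure when other levels are applied to unchanged geometries? Level after level on the same structures (the saddle point and the minima on both sides, from B3LYP-D3(BJ)/def2-SVP), the barrier in electronic energy above the separated molecules in the gas phase reads 8.1 kcal/mol at B3LYP-D3(BJ)/def2-SVP, 7.9 kcal/mol at B3LYP-D3(BJ)/6-31G(d), 10.9 kcal/mol at PBE0-D3(BJ)/def2-TZVP and 12.6 kcal/mol at ωB97M-V/def2-TZVP.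

How does each value stand against the level that supplied the geometries? With B3LYP-D3(BJ)/def2-SVP as the reference, B3LYP-D3(BJ)/6-31G(d)//B3LYP-D3(BJ)/def2-SVP moves the barrier, counted from the separated molecules, by no more than 0.2 kcal/mol, in electronic energy in the gas phase: the two values count as about the same. Turning to the second comparison, with B3LYP-D3(BJ)/def2-SVP as the reference, PBE0-D3(BJ)/def2-TZVP//B3LYP-D3(BJ)/def2-SVP gives a barrier, counted from the separated molecules, that is 2.8 kcal/mol higher, in electronic energy in the gas phase.

Where does the step lead, once the ring has closed? The path ends with a reaction energy of -47.8 kcal/mol in electronic energy between the minima at the two ends of the path at B3LYP-D3(BJ)/def2-SVP in the gas phase. The calculation finds a reaction energy of -56.7 kcal/mol in electronic energy between the minima at the two ends of the path at ωB97M-V/def2-TZVP//B3LYP-D3(BJ)/def2-SVP in the gas phase.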